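On seeing `C[C:2](C)=[N+:4]=[N-:8].CCCC[C:9]#[CH:7]>>CCCC[C:9]1=[CH:7][C:2](C)(C)[N:4]=[N:8]1`, the forecaster thought of a dipole closing onto a triple bond in a single event. The step drawn here, read from left to right, is a 1,3-dipolar cycloaddition of a diazo compound to an alkyne. Partner A is `C[C:2](C)=[N+:4]=[N-:8]`, which bears C2, N4 and N8, and partner B is `[CH:7]#[C:9]CCCC`, which bears C7 and C9.

C2, N4 and N8 form a chain with a positive formal charge on N4 and a negative one on N8. C2 carries two methyl groups. C7 is the terminal carbon of the triple bond and carries one hydrogen, and C9 carries the butyl chain. As drawn, C2-C7 and N8-C9 are new bonds. C2-N4 drops to a single bond, and the triple bond C7-C9 becomes a double bond. The ring of the product holds five atoms.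

The forecaster reasoned that the two methyl groups on C2 would raise the highest occupied orbital of the dipole. It thought this would make partner A a stronger nucleophile and lower the barrier. It judged the unactivated alkyne a weak dipolarophile. The forecaster inferred a single figure for the barrier from these opposing points. It expected the methyl groups on C2 to stretch C2-C7 at the transition state. The forecaster reasoned that electrons would flow from C2 toward C7 and that N8 would close onto C9 later. It expected N8-C9 to stand longer than C2-C7 at the transition state. The forecaster reasoned that two new bonds would make the step strongly exothermic. It concluded that the transition state should be early and both forming bonds still long.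

Three questions go to the calculation: the height of the barrier, the lengths of the two forming bonds and the position of the transition state along the path. For the energies, unless the sentence names something else, read every energy as electronic energy with zero-point energy at ωB97M-V/def2-TZVP on geometries from B3LYP-D3(BJ)/def2-SVP in the gas phase and every barrier as measured from the complex of the two partners. On the computed surface, the path runs in one stage. Each partner pays a cost of distortion. The electronic distortion energy of partner B at B3LYP-D3(BJ)/def2-SVP in the gas phase, 7.9 kcal/mol, is smaller than that of partner A, 15.0 kcal/mol. Across the two partners, the gap from the HOMO of partner A to the LUMO of partner B at B3LYP-D3(BJ)/def2-SVP, 6.4 eV, and the gap from the HOMO of partner B to the LUMO of partner A at B3LYP-D3(BJ)/def2-SVP, 6.2 eV, are about the same. Turning to the barrier above the complex, keeping the structures of the saddle point and of the minima on both sides as B3LYP-D3(BJ)/def2-SVP gave them, the barrier in electronic energy with zero-point energy above the complex of the two partners in the gas phase is 14.4 kcal/mol at B3LYP-D3(BJ)/def2-SVP, 16.2 kcal/mol at M06-2X/6-311+G(d,p), 13.4 kcal/mol at PBE0-D3(BJ)/def2-SVP, 18.0 kcal/mol at ωB97X-D/def2-TZVP and 16.0 kcal/mol at ωB97M-V/def2-TZVP. The blind forecast of 16.0 kcal/mol for the barrier in electronic energy with zero-point energy above the complex of the two partners at ωB97M-V/def2-TZVP//B3LYP-D3(BJ)/def2-SVP in the gas phase turned out exactly right, which counts as a hit.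

Next comes the geometry of the saddle point. On the carbon side, the optimised structure has C2-C7 at 2.24 Å at the transition state. The forecast of 2.25 Å for C2-C7 turned out 0.01 Å too long, which counts as a hit. On the nitrogen side, the same structure has N8-C9 at 2.39 Å. The forecast of 2.55 Å for N8-C9 turned out 0.16 Å too long. The path ends with C2-C7 at 1.50 Å at the product end of the path and N8-C9 at 1.44 Å.

For the electronic structure, by bond order is meant the Wiberg bond order in the IAO basis, by charge the IAO charge, at B3LYP-D3(BJ)/def2-SVP. The saddle point carries C2-C7 with a bond order of 0.29 at the transition state and N8-C9 with a bond order of 0.22. Alongside them stand C2-N4 with a bond order of 1.29, C7-C9 with a bond order of 2.58 and N4-N8 with a bond order of 2.27. Between the partners, partner A has given up 0.11 e of charge at the transition state, and partner B has taken up 0.11 e of charge at the transition state. Relative to the product end, C2-C7 has covered 28% of the way to its product bond order at the transition state, and N8-C9 has covered 21% of the way to its product bond order. On average the two forming bonds stand at 24% of their change in bond order. The blind forecast that the transition state would be early holds: the saddle point is early.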